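How far can the median of a class stand in for one of its members? I want to test that on a single case, starting from the drawings alone.

The reactant is `C[C:6](O[N:3](C)[C:1]#N)=[O:9]` and the product is `C[C@:6]1([O:9][C:1]#N)O[N:3]1C`. In the reactant, N3 carries a methyl group, the cyano carbon C1 and an oxygen that leads on to C6. C6 is an acetyl carbon, drawn with a double bond to O9. In the product, N3, C6 and the bridging oxygen make a ring of three atoms, and the cyano group now hangs on O9. Reading off the changes: N3-C6 forms, C1-O9 forms, N3-C1 breaks, and C6-O9 drops to a single bond. So the cyano group moves from nitrogen to oxygen while nitrogen binds the carbon that the oxygen sits on. At the saddle point the reacting atoms N3, C1, O9 and C6 form a ring of four atoms.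

What do the members share?

What makes these reactions one class: N3-C6 and C1-O9 form, N3-C1 breaks, and C6-O9 changes its bond order; one reactant molecule; the RGD1 data set, computed anew at B3LYP-D3(BJ)/def2-SVP. Nothing else is shared by rule. The numbers of the class are counted over the 33 reactions of this class from the RGD1 data set that we have computed anew, each with a path of our own that joins its two ends.

Lengths come next. How tight are the saddle points of the class along the three bonds? For the ring-closing bond the counts show a median N3-C6 length of 1.49 Å at the transition states of the class and a 10th-percentile N3-C6 length of 1.45 Å. At the compact end for the two bonds that hand over the cyano carbon stand a 10th-percentile C1-O9 length of 1.60 Å and a 10th-percentile N3-C1 length of 1.60 Å.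

What does the card say for my case, and where does the optimised saddle point land? Bond by bond: the class card's estimate of 1.49 Å for N3-C6 at the transition state, made without this reaction, came out 0.03 Å too long. For the new bond to oxygen, the class card's estimate of 1.82 Å for C1-O9 at the transition state, made without this reaction, came out 0.22 Å too long. For the bond that is given up, the class card's estimate of 1.73 Å for N3-C1 at the transition state, made without this reaction, came out 0.16 Å too long. The saddle point's own set is 1.46 Å for N3-C6 and 1.60 Å for C1-O9 and 1.57 Å for N3-C1 at the transition state.

How far has each bond come at that point? A note on wording: by bond order is meant the Wiberg bond order in the IAO basis, at B3LYP-D3(BJ)/def2-SVP. On that scale, at the transition state, C1-O9 is less advanced than N3-C6, and at the transition state, N3-C1 is less advanced than N3-C6. As for its place along the path, this is a central transition state.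

Now the energies. Convention to remember: barriers are counted from the minimum at the reactant end of the path; unless something else is named they are given in electronic energy, in the gas phase, at ωB97M-V/def2-TZVP//B3LYP-D3(BJ)/def2-SVP.

The anchor is a median barrier of the class of 67.8 kcal/mol in electronic energy above the minimum at the reactant end of the path. Beside it the class has a median reaction energy of the class of 32.7 kcal/mol in electronic energy. How well does such a card do when tested on its own entries? The test yields a mean absolute error of 6.2 kcal/mol for the card's own estimate of the barrier in electronic energy (the median of the other members), each member left out in turn.

And for this reaction? Here the class card's estimate of 67.7 kcal/mol for the barrier in electronic energy above the minimum at the reactant end of the path at ωB97M-V/def2-TZVP//B3LYP-D3(BJ)/def2-SVP in the gas phase, made without this reaction, came out 4.2 kcal/mol too low.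

The case's own numbers close the note. From the computed path comes a 71.9 kcal/mol barrier in electronic energy above the minimum at the reactant end of the path at ωB97M-V/def2-TZVP//B3LYP-D3(BJ)/def2-SVP in the gas phase. The two end points are separated by a reaction energy of 29.2 kcal/mol in electronic energy between the minima at the two ends of the path at ωB97M-V/def2-TZVP//B3LYP-D3(BJ)/def2-SVP in the gas phase.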